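`C[C:5](C)=[N+:6]=[N-:3].CC(=O)[C:4](C)=[CH2:1]`

I look at the drawn structures before anything else. One partner stays the same throughout: `C[C:5](C)=[N+:6]=[N-:3]`. It has two methyl groups on C5, N6 in the middle and N3 at the end. The other partner is an alkene. C1 is a bare methylene end in every member. C4 is the other alkene carbon, and it carries one methyl group in all seven members plus one group that varies. The varied group therefore sits directly on a reacting atom.

I write out one member to fix the labels, the acetyl one: `C[C:5](C)=[N+:6]=[N-:3].CC(=O)[C:4](C)=[CH2:1]>>CC(=O)[C@:4]1(C)[C:5](C)(C)[N:6]=[N:3][CH2:1]1`. Two new bonds form, C5-C4 and N3-C1. C4-C1 drops to a single bond, and C5-N6 drops to a single bond. The product is a five-membered ring of C4, C5, N6, N3 and C1. In that ring neither C5 nor C4 carries a hydrogen. At the transition state the reacting atoms form a ring of five atoms in every member.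

Now the seven groups on C4, sorted by the atom that touches C4. That atom is carbon four times, in two sorts. In the acetyl and formyl members it is a carbonyl carbon, bearing a methyl group in the acetyl member and a hydrogen in the formyl member. In the methyl and hydroxymethyl members it is a saturated carbon, and the hydroxymethyl member has an oxygen on that carbon. The other three members bring a different element to C4. The methoxy member has an oxygen there, with a methyl group on it. The methylsulfonyl member has a sulfur, with two oxygens and a methyl group on it. The nitro member has a nitrogen with a formal positive charge and two oxygens.

Before any calculated value, I set down what a forecaster expected from these structures. The forecaster reasoned that C5 would be the nucleophilic end of the diazo partner. It thought that the barrier would depend mainly on how low the empty orbital of the alkene lay. Groups that pull electrons from C4 should lower the barrier, and groups that push electrons in should raise it. The forecaster judged the nitro group the strongest acceptor here and expected that it would give the lowest barrier. The formyl group should come next, being a strong conjugating acceptor. The acetyl group would withdraw slightly less, and it should stand just above formyl. The forecaster argued that the methylsulfonyl group would pull through its bonds and, mistakenly, that it could not conjugate with the alkene; a sulfonyl group on an alkene carbon is in fact a π acceptor as well. On the forecaster's premise, that group should sit above the two carbonyl groups and below the saturated ones. The hydroxymethyl group was thought to be a weak acceptor through its oxygen, and it should edge just below plain methyl. The forecaster expected that methyl would be a mild donor. The methoxy group was thought to be a strong donor, and it should give the highest barrier of all.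

Time for energies. Unless something else is named, an energy here is an electronic energy at ωB97M-V/def2-TZVP on geometries from B3LYP-D3(BJ)/def2-SVP in the gas phase, and a barrier is counted from the separated molecules.

Now the seven barriers. The blind forecast that the barriers would rise in the order the nitro member, the formyl member, the acetyl member, the methylsulfonyl member, the hydroxymethyl member, the methyl member and the methoxy member does not hold: in rising order of the barrier in electronic energy above the separated molecules at ωB97M-V/def2-TZVP//B3LYP-D3(BJ)/def2-SVP in the gas phase: the nitro member, 6.7 kcal/mol, and the methylsulfonyl member, 7.0 kcal/mol, about the same; the formyl member, 9.9 kcal/mol, and the acetyl member, 10.3 kcal/mol, about the same; the hydroxymethyl member, 16.5 kcal/mol; the methyl member, 18.0 kcal/mol; the methoxy member, 20.5 kcal/mol. Across the series the calculation finds a range of 13.8 kcal/mol between the lowest and the highest value of the barrier in electronic energy above the separated molecules at ωB97M-V/def2-TZVP//B3LYP-D3(BJ)/def2-SVP in the gas phase in the series.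

What else changes from member to member? I try one quantity at a time, beginning with the energy of the whole step. The calculation gives a reaction energy of -38.4 kcal/mol in electronic energy between the separate, relaxed molecules of the two sides at ωB97M-V/def2-TZVP//B3LYP-D3(BJ)/def2-SVP in the gas phase for the acetyl member. Next stands a reaction energy of -34.1 kcal/mol in electronic energy between the separate, relaxed molecules of the two sides at ωB97M-V/def2-TZVP//B3LYP-D3(BJ)/def2-SVP in the gas phase for the methoxy member. Then I note a reaction energy of -40.6 kcal/mol in electronic energy between the separate, relaxed molecules of the two sides at ωB97M-V/def2-TZVP//B3LYP-D3(BJ)/def2-SVP in the gas phase for the methylsulfonyl member. Then comes a reaction energy of -41.4 kcal/mol in electronic energy between the separate, relaxed molecules of the two sides at ωB97M-V/def2-TZVP//B3LYP-D3(BJ)/def2-SVP in the gas phase for the nitro member. I add a reaction energy of -40.1 kcal/mol in electronic energy between the separate, relaxed molecules of the two sides at ωB97M-V/def2-TZVP//B3LYP-D3(BJ)/def2-SVP in the gas phase for the hydroxymethyl member. Beside it stands a reaction energy of -39.2 kcal/mol in electronic energy between the separate, relaxed molecules of the two sides at ωB97M-V/def2-TZVP//B3LYP-D3(BJ)/def2-SVP in the gas phase for the methyl member. That leaves a reaction energy of -36.7 kcal/mol in electronic energy between the separate, relaxed molecules of the two sides at ωB97M-V/def2-TZVP//B3LYP-D3(BJ)/def2-SVP in the gas phase for the formyl member.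

Does the reaction energy go along with the barrier?

Among the seven members, in thirteen of the sixteen pairs that differ in both, the lower barrier in electronic energy above the separated molecules at ωB97M-V/def2-TZVP//B3LYP-D3(BJ)/def2-SVP in the gas phase goes with the lower reaction energy between the separate, relaxed molecules of the two sides, in the other three with the higher; in three further pairs the barrier differs though the reaction energy does not.

Now the geometry of the saddle points. The optimised structures have C5-C4 at 2.38 Å and N3-C1 at 2.05 Å at the transition state of the acetyl member, next to C5-C4 at 2.28 Å and N3-C1 at 2.18 Å at the transition state of the methoxy member. Two further saddle points bring C5-C4 at 2.37 Å and N3-C1 at 2.07 Å at the transition state of the methylsulfonyl member and C5-C4 at 2.40 Å and N3-C1 at 2.04 Å at the transition state of the nitro member. Then I note C5-C4 at 2.34 Å and N3-C1 at 2.17 Å at the transition state of the hydroxymethyl member and C5-C4 at 2.36 Å and N3-C1 at 2.17 Å at the transition state of the methyl member. The remaining member has C5-C4 at 2.39 Å and N3-C1 at 2.02 Å at the transition state of the formyl member.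

Does the barrier go along with the C5-C4 distance at the transition state?

Among the seven members, in every pair that differs in both, the lower barrier in electronic energy above the separated molecules at ωB97M-V/def2-TZVP//B3LYP-D3(BJ)/def2-SVP in the gas phase goes with the longer C5-C4 distance at the transition state; in nine further pairs the barrier differs though that distance does not.

Does the barrier go along with the N3-C1 distance at the transition state?

Among the seven members, in twelve of the thirteen pairs that differ in both, the lower barrier in electronic energy above the separated molecules at ωB97M-V/def2-TZVP//B3LYP-D3(BJ)/def2-SVP in the gas phase goes with the shorter N3-C1 distance at the transition state, in the other one with the longer; in six further pairs the barrier differs though that distance does not.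

For the next question I need bond orders, and the bond orders are of Wiberg's kind, in the IAO basis, at B3LYP-D3(BJ)/def2-SVP. Where do the saddle points sit on the path? The transition state is early in all seven members. How evenly do the two forming bonds change? In rising order of the synchronicity at the transition state: the formyl member, 0.81, and the nitro member, 0.82, and the acetyl member, 0.85, about the same; the methylsulfonyl member, 0.91; the methyl member, 0.99, and the hydroxymethyl member, 1.00, and the methoxy member, 1.00, about the same.

Now I go through the members one at a time. At the transition state of the methyl member, N3-C1 and C5-C4 are about equally far along, and the two forming bonds have made 35% of their change in bond order on average at the transition state of the methyl member. At the transition state of the methoxy member, C5-C4 and N3-C1 are about equally far along, and the two forming bonds have made 37% of their change in bond order on average at the transition state of the methoxy member. N3-C1 and C5-C4 are about equally far along at the transition state of the hydroxymethyl member, and the two forming bonds have made 35% of their change in bond order on average at the transition state of the hydroxymethyl member. Of the others, the two forming bonds have made 38% of their change in bond order on average at the transition state of the acetyl member, and the two forming bonds have made 37% of their change in bond order on average at the transition state of the methylsulfonyl member. I close the round with two more: the two forming bonds have made 35% of their change in bond order on average at the transition state of the nitro member, and the two forming bonds have made 37% of their change in bond order on average at the transition state of the formyl member.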